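In the reactant `C[CH:1]([O:6][NH2:3])[C:9](N)=O` the carbon C1 carries four different neighbours: a methyl group, a hydrogen, the oxygen O6 and the carbonyl carbon C9 of a primary amide. O6 is bonded in turn to the nitrogen N3, which bears two hydrogens, one of them H3. The atoms H3, N3, O6, C1 and C9 can therefore be traced as a ring of five atoms once H3 and C9 come into contact. As drawn, the step `C[CH:1]([O:6][NH2:3])[C:9](N)=O>>[H]/[N:3]=[O+:6]/[CH-:1]C.N[CH:9]=O` splits the molecule in two. C1-C9 breaks, N3-H3 breaks, and C9-H3 forms. One product is `N[CH:9]=O`, in which C9 keeps its amino group and its carbonyl oxygen and has taken up H3. The other is `[H]/[N:3]=[O+:6]/[CH-:1]C`, drawn with a negative formal charge on C1 and a positive one on O6.

What can be anticipated from these drawings alone? The forecaster reasoned that the charged fragment is a poorly stabilised arrangement, and it thought that the stability of the amide product would not make up for it. The forecaster concluded that the step should cost much energy overall and that the transition state should therefore lie late. It reasoned that the barrier should exceed that of ordinary group transfers of this ring type, because the amide carbon was thought to be a poor acceptor for H3 and because charge separation would have to be built up along the way. On the sequence, the forecaster pictured the heavy atoms moving at the outset, with the carbon-carbon bond lengthening. It expected N3-H3 to weaken before the C9-H3 contact develops, and it expected that contact only at the end. The forecaster inferred that the path would pass one transition state but would run in two recognisable stages, cleavage and charge build-up and then delivery of the hydrogen.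

Two conventions are needed for following the path: energies are given in electronic energy at B3LYP-D3(BJ)/def2-SVP in the gas phase, unless something else is named, and a barrier is counted from the minimum at the reactant end of the path; and the bond orders are of Wiberg's kind, in the IAO basis and the charges are IAO charges.

The place to look at the reactant end is the five-atom ring itself, namely the separation of H3 from C9 and the state of the two bonds that are to be given up. The calculation gives a point there: 1% into the stretch of the path in which the bonds change, the electronic energy at B3LYP-D3(BJ)/def2-SVP in the gas phase stands at 20.9 kcal/mol above the minimum at the reactant end of the path; C9-H3 is 2.08 Å long (bond order 0.03), C1-C9 is 1.80 Å long (0.80), N3-H3 is 1.03 Å long (0.90).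

The next thing to inspect is the position of H3 between N3 and C9 at the top of the profile, alongside the carbon-carbon distance. In the calculation, 51% into that stretch the energy stands at 68.4 kcal/mol; C9-H3 is 1.31 Å long (bond order 0.53), C1-C9 is 2.26 Å long (0.28), N3-H3 is 1.42 Å long (0.38). As to where the summit sits, the transition state lies at 51% of the stretch of the path in which the bonds change. On the position of the transition state: the blind forecast that the transition state would be late holds: judged by how far the bond changes have come, the transition state is late.

How do the three bond changes distribute themselves over the path? The calculation locates each midpoint: C1-C9 reaches half of its change at 42% of the stretch of the path in which the bonds change, C9-H3 reaches half of its change at 48% of that stretch, and N3-H3 reaches half of its change at 49% of that stretch. On the sequence of the two bonds to hydrogen: the blind forecast that N3-H3 would change before C9-H3 along the path stays open: the calculation does not settle it. On the shape of the path: the forecast that the path would run in two stages does not hold: along the path the bonds change in one stage.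

There remains the height of the climb. The calculation gives a barrier in electronic energy above the minimum at the reactant end of the path at B3LYP-D3(BJ)/def2-SVP in the gas phase that comes to 68.4 kcal/mol. On the same geometries the calculation also gives a barrier in electronic energy above the minimum at the reactant end of the path at ωB97M-V/def2-TZVP//B3LYP-D3(BJ)/def2-SVP in the gas phase that comes to 76.1 kcal/mol. On the barrier: the blind forecast of 55.0 kcal/mol for the barrier in electronic energy above the minimum at the reactant end of the path at B3LYP-D3(BJ)/def2-SVP in the gas phase came out 13.4 kcal/mol too low.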